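Which bonds have to be made and broken to get from one side to the other in `C/[N:7]=[N+:6](\C)[N-:4]C.c1cc([C:2]#[CH:9])co1>>C[N:7]1[N:6](C)[N:4](C)[C:2](c2ccoc2)=[CH:9]1`?

Two bonds have to be made, N7-C9 and N4-C2. As drawn, from left to right, this step is a 1,3-dipolar cycloaddition of an azimine to an alkyne. As drawn, N7-N6 drops to a single bond, and C9-C2, a triple bond on the left, is a double bond on the right; no bond breaks. Now take the azimine `C/[N:7]=[N+:6](\C)[N-:4]C`. It is a chain of three nitrogens, N7, N6 and N4, and each of them carries a methyl group. N7 is double-bonded to N6, N6 bears the formal positive charge, and N4, joined to N6 by a single bond, bears the formal negative charge. The alkyne `[CH:9]#[C:2]c1ccoc1` has a hydrogen on its terminal carbon C9. On C2 it has a furan ring, attached through a ring carbon that is not bonded to the ring oxygen. The new bond from N7 goes to the carbon with the hydrogen, and the new bond from N4 goes to the carbon with the furan ring. The product `C[N:7]1[CH:9]=[C:2](c2ccoc2)[N:4](C)[N:6]1C` is an uncharged five-membered ring of N7, N6, N4, C2 and C9.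

A barrier is counted from the separated molecules; all barriers rest on electronic energies from B3LYP-D3(BJ)/def2-SVP; a solvent model enters by single points alone, on the geometries optimised in the gas phase. In a conductor-like polarizable continuum model of acetonitrile this step's barrier is 16.8 kcal/mol; in the SMD (solvation model based on density) continuum model of acetonitrile it is 16.0 kcal/mol, and the shift is -0.8 kcal/mol. With 418 steps of this class counted, a median shift of -1.0 kcal/mol is found, and a span of -1.5 kcal/mol to -0.5 kcal/mol for eight of ten; this step, itself counted, lies within that span. As for a further step of this class, to get the barrier in the SMD model of acetonitrile, take 1.0 kcal/mol off the one in the conductor-like model of acetonitrile; the margin on that is 0.5 kcal/mol, the farthest that the span runs from its median; such a margin leaves each model's own error aside. With this step's own numbers the rule reads 16.8 kcal/mol less 1.0 kcal/mol, or 15.8 kcal/mol; in the SMD model of acetonitrile the calculation finds 16.0 kcal/mol; the two lie 0.2 kcal/mol apart, inside the margin; with nothing taken off the gap would be 0.8 kcal/mol.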